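From `c1ccc([N+:4](=[CH2:7])[O-:9])cc1.C[C:1]#[CH:5]>>C[C:1]1=[CH:5][O:9][N:4](c2ccccc2)[CH2:7]1`, two bonds have to be made, C7-C1 and O9-C5, while C7-N4 drops to a single bond and C1-C5 drops from a triple to a double bond. As drawn, from left to right, this step is a 1,3-dipolar cycloaddition of a nitrone to an alkyne. The nitrone, `[CH2:7]=[N+:4]([O-:9])c1ccccc1`, offers a chain of three reacting atoms: C7, N4 and O9. C7 is a methylene end with two hydrogen atoms, doubly bonded to N4. N4 bears a phenyl group and the formal positive charge, and O9, bonded to N4 alone, bears the formal negative charge. The phenyl group stands outside the reacting atoms. The alkyne, `[CH:5]#[C:1]C`, is propyne: C1 bears a methyl group, C5 bears a hydrogen atom, and a triple bond joins the two. The step as drawn pairs C7 with C1, the carbon bearing the methyl group, and O9 with C5, the carbon bearing the hydrogen atom. N4-O9 is drawn as a single bond on both sides of the arrow. At the saddle point, the reacting atoms C7, N4, O9, C5 and C1 form a ring of five atoms. The product, `C[C:1]1=[CH:5][O:9][N:4](c2ccccc2)[CH2:7]1`, contains a new five-membered ring with its double bond between C1 and C5, and it carries no formal charges. N4 now bears the phenyl group, O9 and C7 through single bonds; C1 keeps its methyl group and C5 its hydrogen atom. Barriers from the separated molecules, in electronic energy, in the gas phase, on geometries optimised at B3LYP-D3(BJ)/def2-SVP. +5.2 kcal/mol: by so much this step's barrier moves from B3LYP-D3(BJ)/def2-SVP, 7.8 kcal/mol, to ωB97M-V/def2-TZVP, 13.0 kcal/mol. Eight of ten of the 194 steps of its class computed alike show a move between +3.5 kcal/mol and +5.6 kcal/mol, with a median of +4.8 kcal/mol: this step lies inside that span. The barrier at B3LYP-D3(BJ)/def2-SVP with the class's median added came within 1.3 kcal/mol of the barrier at ωB97M-V/def2-TZVP in eight of ten or more of these steps: allow for as much on a next step of the class. Held against this step: the sum, 12.6 kcal/mol, lies 0.4 kcal/mol from the barrier at ωB97M-V/def2-TZVP, 13.0 kcal/mol: inside the allowance.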